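`C/[CH:3]=[CH:6]/[CH:7]=[CH:8]/C=O.FC(F)(F)[CH:5]=[O:9]>>C[C@@H:3]1[CH:6]=[CH:7][C@H:8](C=O)[C@@H:5](C(F)(F)F)[O:9]1`

`CO/[CH:8]=[CH:7]/[CH:6]=[CH:3]/C.FC(F)(F)[CH:5]=[O:9]>>CO[C@@H:8]1[CH:7]=[CH:6][C@H:3](C)[O:9][C@H:5]1C(F)(F)F`

As drawn, from left to right, either reaction is a hetero-Diels-Alder reaction of a diene with a heterodienophile.

Both reactions share the same heterodienophile, trifluoroacetaldehyde, whose carbonyl carbon C5 carries a trifluoromethyl group and is double-bonded to O9. Both also share the diene chain C3, C6, C7, C8, in which C6-C3 and C8-C7 are the double bonds, C7-C6 is the single bond between them, and C3 bears a methyl group. In each reaction two new bonds form, C8-C5 and C3-O9, and no bond breaks. C5-O9 drops to a single bond, C6-C3 and C8-C7 each drop to a single bond, and C7-C6 rises to a double bond. The one group that is changed stands on C8, an atom at which a new bond forms. In the formyl member C8 bears a formyl group, and the diene is a dienal; in the methoxy member C8 bears a methoxy group, attached through its oxygen, and the diene is an enol ether. Each product is a six-membered ring of C3, C6, C7, C8, C5 and O9, with a double bond at C7-C6. C3 holds the methyl group, C5 the trifluoromethyl group, and C8 the formyl group in the formyl member's product and the methoxy group in the methoxy member's.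

Either member's barrier starts from the separated molecules; the energies in both media rest on the geometries optimised in the gas phase; every barrier below is an electronic energy at B3LYP-D3(BJ)/def2-SVP; two barriers that lie 1.0 kcal/mol or less apart count as too close to call. Each member's transition state is the exo one; the endo paths are not compared here.

The barriers in the gas phase are 10.9 kcal/mol for the formyl member and 13.1 kcal/mol for the methoxy member: the formyl member has the lower barrier, by 2.2 kcal/mol.

The formyl member's barrier stands at 13.1 kcal/mol and the methoxy member's at 13.2 kcal/mol in a conductor-like polarizable continuum model of acetonitrile; at 0.1 kcal/mol apart the two are too close to call.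

With the change of medium the formyl member's barrier moves by +2.2 kcal/mol and the methoxy member's by +0.1 kcal/mol; the methoxy member's barrier less the formyl member's makes a gap of +2.2 kcal/mol before the change and of +0.1 kcal/mol after, a move of 2.1 kcal/mol.

Among 501 counted pairs that 513 reactions of the class form, by size, the median move is 0.9 kcal/mol for a barrier and 0.6 kcal/mol for a gap, and eight gaps of ten move by 1.3 kcal/mol or less; of the 350 pairs whose gap is called in the gas phase, the order in the conductor-like model of acetonitrile is the same in 322, the reverse in none and too close to call in 28; this pair is among those counted.

With a further pair of the class in view, the gap in the gas phase carries over to the conductor-like model of acetonitrile as it is, within 1.3 kcal/mol in eight cases of ten; a single barrier moves further, though by less than twice as much: 0.9 kcal/mol in the median against 0.6 kcal/mol; these numbers are on the change of medium alone, not on how true the continuum model is.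

This pair's own move of the gap, 2.1 kcal/mol, lies beyond the 1.3 kcal/mol that covers eight cases of ten; the pair's order, called in the gas phase, comes too close to call in the conductor-like model of acetonitrile.

How often such an estimate holds was counted on some computed cases of the class; for further cases it may hold less often.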